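Look at `NC(=O)C[C:5]([N:8]=[CH2:7])=[CH2:3]>>NC(=O)C[C-:5]1[N+:8](=[CH2:7])[CH2:3]1`: which bonds have to be made and broken, and among which of the atoms C3, C5, C7 and N8? A carbon-nitrogen bond forms and a carbon-carbon double bond becomes a single bond: this step and the other members of its class, steps that start from one molecule, taken from a public data set and computed anew, share this pattern of bonds. The class takes in which changing bonds share an atom and leaves out all else in a structure; in size the members go up to 10 non-hydrogen atoms. What are you looking at in the reactant? It is an open chain running from C3 through C5 and N8 to C7, with a double bond at each end and a single bond in the middle. You can read C3 and C7 as methylene ends, each carrying two hydrogens. What does C5 carry beyond the chain? It carries one carbon, a methylene link, and that link leads to a primary amide group. N8 bears no hydrogen and has just its two chain neighbours. Now follow the drawing. The new C3-N8 bond forms, and C5-C3 drops to a single bond. Which ring do you get? You get a three-membered ring made of C3, C5 and N8, with C7 outside it, joined to N8 by a double bond. The drawing puts a formal positive charge on N8, which has four bonds to its three neighbours, and a formal negative charge on C5, which bears the amide side chain. Gas phase, electronic energies, barriers from the minimum at the reactant end of the path; the geometries come from B3LYP-D3(BJ)/def2-SVP. The barrier of this step: 64.8 kcal/mol at B3LYP-D3(BJ)/def2-SVP; 68.7 kcal/mol at ωB97M-V/def2-TZVP; the move, +3.9 kcal/mol. The class's own record, 96 steps computed alike: a median move of -0.5 kcal/mol, eight of ten from -3.4 kcal/mol to +2.8 kcal/mol: this step lies over the upper end of that span. The class's median move is small, -0.5 kcal/mol, so it is the allowance that counts; what carries over to a next step computed alike is the barrier at B3LYP-D3(BJ)/def2-SVP plus the class's median, with an allowance of 3.3 kcal/mol, as an estimate of the barrier at ωB97M-V/def2-TZVP: eight of ten or more of the counted steps lay inside. This step's own barriers, 64.8 kcal/mol at B3LYP-D3(BJ)/def2-SVP and 68.7 kcal/mol at ωB97M-V/def2-TZVP, differ by 3.9 kcal/mol; the sum with the median, 64.3 kcal/mol, is 4.4 kcal/mol off, outside the allowance; for this one step adding the median widens the miss. The 96 steps counted include this step.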